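`C[C@H:7]1[CH:3]=[C:8](c2cc(F)cc(F)c2)[CH2:9][C:6]1=[O:1]>>C/[CH:7]=[CH:3]/[C:8](c1cc(F)cc(F)c1)=[CH2:9].[C-:6]#[O+:1]`

`C[C@H:7]1[CH:3]=[C:8](C=O)[CH2:9][C:6]1=[O:1]>>C/[CH:7]=[CH:3]/[C:8](C=O)=[CH2:9].[C-:6]#[O+:1]`

Each of the two reactions drawn here, read from left to right, is a cheletropic loss of carbon monoxide from a cyclic ketone to a diene.

The 3,5-difluorophenyl member and the formyl member start from the same skeleton: a cyclopentenone, a ketone in a ring of five atoms with one carbon-carbon double bond in that ring. C6 is the ketone carbon and carries O1. Its two ring neighbours are C7, which bears a methyl group and a hydrogen, and C9, a methylene carbon. C3 is bonded to C7, C8 is bonded to C9, and the ring double bond joins C3 and C8.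

In both reactions C7-C6 breaks and C9-C6 breaks. No pair of unbonded atoms becomes bonded. C6 leaves with O1 as carbon monoxide, and the ring is gone. In what remains, C7-C3 rises to a double bond, C8-C9 rises to a double bond, and C3-C8 drops to a single bond; in the carbon monoxide, C6-O1 rises to a triple bond.

The one change is the group on C8. The 3,5-difluorophenyl member has a benzene ring there, attached through a ring carbon, with fluorine at both meta positions. The formyl member has an aldehyde group there, attached through its carbon. C8 keeps its three neighbours, and its two bonds within the chain change order. It stands next to C9 and two bonds from C6.

Each reaction gives carbon monoxide and an open-chain diene. Its chain runs C7, C3, C8, C9, with the methyl group on C7, a methylene end at C9 and the group still on C8.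

The two barriers have the same kind of zero: the reactant at its lowest located minimum; each structure is optimised at B3LYP-D3(BJ)/def2-SVP, and the harmonic frequencies are computed on it at the same level; at 1.0 kcal/mol or less a gap counts as too close to call; all barriers here come from one level, B3LYP-D3(BJ)/def2-SVP, in the gas phase; for the free energies every molecule counts as an ideal gas at 1 atm and 298.15 K.

In electronic energy the barrier is 52.7 kcal/mol for the 3,5-difluorophenyl member and 49.6 kcal/mol for the formyl member: the formyl member has the lower barrier, by 3.1 kcal/mol.

In free energy the calculation gives 49.5 kcal/mol for the 3,5-difluorophenyl member and 46.1 kcal/mol for the formyl member; the gap is 3.4 kcal/mol, and the lower barrier is the formyl member's.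

With the change of the kind of energy the 3,5-difluorophenyl member's barrier moves by -3.2 kcal/mol and the formyl member's by -3.5 kcal/mol; taken as the formyl member's barrier less the 3,5-difluorophenyl member's, the gap is -3.1 kcal/mol in electronic energy and -3.4 kcal/mol in free energy, a move of 0.3 kcal/mol.

Among 320 counted pairs that 264 reactions of the class form, the sizes of the moves have these medians: 3.0 kcal/mol for a barrier, 0.3 kcal/mol for a gap; for eight of ten gaps the move is 0.8 kcal/mol or less; of the 131 pairs whose gap is called in electronic energy, the order in free energy is the same in 111, the reverse in none and too close to call in 20; this pair is one of those counted.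

As for a further pair of this class, take the gap in electronic energy as the estimate of the gap in free energy, usually to within 0.8 kcal/mol; a single barrier is another matter: its median move, 3.0 kcal/mol, is at least twice the gap's, 0.3 kcal/mol; none of these numbers says how accurate the harmonic treatment is.

This pair's gap moves by 0.3 kcal/mol, within the allowance of 0.8 kcal/mol; the formyl member has the lower barrier in electronic energy and in free energy alike: the order holds.

How often such an estimate holds was counted on some computed cases of the class; for further cases it may hold less often.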